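The forecaster in this case could see the structures, the bonds that change, the level and the medium; it could see no number of the calculation. The step as drawn is `C=C(C)[CH2:5][NH:6][CH2:7][C:2](N)=O>>C=C(C)/[CH:5]=[NH+:6]\[CH2-:7].N[CH:2]=O`.

In the reactant `C=C(C)[CH2:5][NH:6][CH2:7][C:2](N)=O`, N6 joins C5 to C7, C7 is joined to C2, and C2 carries the amide nitrogen and the oxygen. C5 bears H5 and the group with the terminal alkene. The atoms between C5 and C2 are N6 and C7, so H5 has to cross that chain. On the product side, `C=C(C)/[CH:5]=[NH+:6]\[CH2-:7]` has a carbon-nitrogen double bond at C5, a positive nitrogen and a negative C7, while `N[CH:2]=O` has the former H5 on C2. The amide nitrogen and the oxygen stay on C2 in both drawings. As drawn, C2-H5 forms, C5-H5 breaks and C7-C2 breaks. The drawing leaves open the height of the barrier, the distances at the transition state and its position along the path.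

The forecaster reasoned that a hydride would move from C5 to the carbonyl carbon C2 and that the electrons of the C7-C2 bond would stay on C7. It thought that the cyclic arrangement of the reacting atoms would force tight angles at the moving hydrogen and raise the cost. The forecaster argued that the amide carbonyl would be a poor hydride acceptor because its nitrogen would already donate into it. It judged that the nitrogen lone pair and the group on C5 would lower the cost somewhat. The forecaster assumed that the charged product would remain a high-energy species. It concluded that these costs should outweigh that help and that a single figure could be named for the barrier. The forecaster expected the transition state to be late, with H5 already far from C5 and close to its final distance from C2. It also inferred a length for each of C2-H5 and C5-H5 at that point.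

The comparison with the calculation can take these questions one at a time, beginning with the energies. The level is ωB97M-V/def2-TZVP//B3LYP-D3(BJ)/def2-SVP in the gas phase and the energies are given in electronic energy, unless something else is named; a barrier is counted from the minimum at the reactant end of the path. The path has a single stage. The step as a whole comes with a reaction energy in electronic energy between the minima at the two ends of the path at ωB97M-V/def2-TZVP//B3LYP-D3(BJ)/def2-SVP in the gas phase that comes to 46.9 kcal/mol. The climb comes out as a barrier of 74.7 kcal/mol in electronic energy above the minimum at the reactant end of the path at ωB97M-V/def2-TZVP//B3LYP-D3(BJ)/def2-SVP in the gas phase. The blind forecast of 58.0 kcal/mol for the barrier in electronic energy above the minimum at the reactant end of the path at ωB97M-V/def2-TZVP//B3LYP-D3(BJ)/def2-SVP in the gas phase lies 16.7 kcal/mol under the calculated value.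

The geometry of the saddle region comes next. The transition state has a single imaginary frequency of 930i cm-1. Of the stretching of the three forming and breaking bonds in the imaginary mode, C5-H5 makes up 48%, and of the stretching of the three forming and breaking bonds in the imaginary mode, C2-H5 makes up 48%. Of the stretching of the three forming and breaking bonds in the imaginary mode, C7-C2 makes up 4%.

The distances can be read one bond at a time, starting from the atom that H5 leaves. At C5 the path opens with C5-H5 at 1.11 Å at the reactant end of the path, and the transition state has C5-H5 at 1.56 Å at the transition state. The forecast of 1.48 Å for C5-H5 is 0.08 Å shorter than the calculated value and counts as a hit. At C2 the product end of the path has C2-H5 at 1.12 Å at the product end of the path, and the transition state has C2-H5 at 1.30 Å at the transition state. On this distance, the forecast of 1.32 Å for C2-H5 is 0.02 Å longer than the calculated value and counts as a hit. The remaining bond starts from C7-C2 at 1.54 Å at the reactant end of the path, and the transition state has C7-C2 at 2.11 Å at the transition state.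

The position of the transition state along the path is a question for the bond orders. Bond orders are Wiberg bond orders in the IAO basis and charges are IAO charges, at B3LYP-D3(BJ)/def2-SVP. The optimised structure has C2-H5 with a bond order of 0.57 at the transition state, C5-H5 with a bond order of 0.34 and C7-C2 with a bond order of 0.40. Next to them stands C7-N6 with a bond order of 1.26. C2-H5 stands at 64% of its change in bond order; C5-H5 stands at 63% of its change in bond order; C7-C2 stands at 57% of its change in bond order. On average the three forming and breaking bonds stand at 61% of their change in bond order. The blind forecast that the transition state would be late holds: the saddle point is late.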